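`CS[C:6](=[S:9])[O:5][c:1]1ccccc1-c1cc(F)cc(F)c1>>CS[C:6]([S:9][c:1]1ccccc1-c1cc(F)cc(F)c1)=[O:5]`

`COc1cccc[c:1]1[O:5][C:6](SC)=[S:9]>>COc1cccc[c:1]1[S:9][C:6](SC)=[O:5]`

The pair shown is made of two reactions of a single class: each time, from left to right as drawn, a 1,3 shift of an aryl group from oxygen to sulfur in O-aryl thiono compounds.

The single change between the two structures is the group on the ring carbon next to C1: a second aryl ring in the 3,5-difluorophenyl member, a methoxy group in the methoxy member. The left-hand side of each reaction is an O-aryl thiono compound, in which the benzene ring is attached through C1 to O5, and O5 is attached to the thiocarbonyl carbon C6. The right-hand side is the S-aryl compound, in which the same ring is attached through C1 to S9, and S9 is attached to the carbonyl carbon C6. In both members, the right-hand side has a new bond, C1-S9, and the C1-O5 bond is lost. O5-C6 rises to a double bond, and C6-S9 drops to a single bond. On the left-hand side, the changed group stands on the ring carbon adjacent to C1, the ring atom bonded to O5. On the right-hand side, it stands on that same ring carbon, adjacent to C1, the ring atom now bonded to S9. The methoxy member joins its group to this ring carbon through oxygen, and the 3,5-difluorophenyl member joins its group through a carbon of the second ring.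

Lower means more negative or less positive, and a lower member is named only where the two differ by more than 1.0 kcal/mol; the four reaction energies are electronic energies, computed at B3LYP-D3(BJ)/def2-SVP; either member's reaction energy is a difference between the reactant and the product, each at its lowest located minimum: right-hand side less left-hand side; reactants and products keep their gas-phase structures, and the solvent model is applied to these in a single-point calculation. In the gas phase the reaction energy of the 3,5-difluorophenyl member is -11.9 kcal/mol and that of the methoxy member -14.3 kcal/mol; the methoxy member's reaction energy is the lower of the two, by 2.4 kcal/mol. Taken in a conductor-like polarizable continuum model of toluene, the reaction energy is -11.7 kcal/mol in the 3,5-difluorophenyl member's case and -14.2 kcal/mol in the methoxy member's, so that the methoxy member lies 2.5 kcal/mol lower. The methoxy member's reaction energy less the 3,5-difluorophenyl member's equals the energy of an exchange on paper, in which the methoxy member's reaction runs forwards and the 3,5-difluorophenyl member's backwards. As the medium changes, the 3,5-difluorophenyl member's reaction energy shifts by +0.2 kcal/mol, the methoxy member's by +0.1 kcal/mol; the difference between the two changes by 0.1 kcal/mol, from -2.4 kcal/mol to -2.5 kcal/mol. The count for this class covers 160 pairs built from 145 reactions: 0.1 kcal/mol is the median size of a difference's change, 0.3 kcal/mol that of a reaction energy's shift; in eight pairs out of ten the change is 0.3 kcal/mol or less; 60 pairs can be ranked in the gas phase, and in the conductor-like model of toluene the ranking is unchanged in 53, reversed in none and lost, as too close, in 7; the pairs counted for the class include this pair. On a further pair from this class, estimate the difference in the conductor-like model of toluene by the one in the gas phase; eight times out of ten the two lie within 0.3 kcal/mol; of the 60 ranked pairs the ranking survives in 53; single reaction energies are shifted at least twice as much, 0.3 kcal/mol against 0.1 kcal/mol in the median; agreement between the two settings is counted; the accuracy of the continuum model is a separate matter. The rule, applied to this pair, misses by 0.1 kcal/mol, within the 0.3 kcal/mol allowed; the methoxy member stays the lower member, in the gas phase and in the conductor-like model of toluene.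

How often such an estimate holds was counted on some computed cases of the class; for further cases it may hold less often.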